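A forecaster working blind had the structures, the bonds that change, the level and the medium, and no calculated number at all. The reaction as drawn is `C=C/[CH:6]=[N+:1](\C)[CH2-:9].N#CC[CH:8]=[CH2:7]>>C=C[C@@H:6]1[N:1](C)[CH2:9][CH2:7][C@@H:8]1CC#N`. The step drawn here, read from left to right, is a 1,3-dipolar cycloaddition of an azomethine ylide to an alkene. Partner A is `C=C/[CH:6]=[N+:1](/[CH2-:9])C`, which bears N1, C6 and C9, and partner B is `[CH2:7]=[CH:8]CC#N`, which bears C7 and C8. In partner A, N1 carries a methyl group and a formal positive charge, C6 carries a vinyl group, and C9 is a methylene end with a formal negative charge. In partner B, C7 is a methylene end and C8 carries the cyanomethyl group. Two bonds form, C6-C8 and C9-C7, and the product holds a five-membered ring of N1, C6, C8, C7 and C9. C6-N1 drops to a single bond, and so does C8-C7.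

The forecaster reasoned that partner A was a nonstabilized ylide. It thought that the vinyl group on C6 would conjugate with the dipole and withdraw no electrons. The forecaster judged such a dipole electron-rich and ready to react even with an unactivated alkene. It reasoned that the methylene next to the cyano group would insulate that group from the double bond. The forecaster therefore expected a barrier below that of a stabilized ylide. That barrier should still carry the cost of lost translational and rotational entropy within the complex. The two forming bonds were expected to differ in length. The pair of methylene ends should approach most easily and give the shorter distance. C6-C8 should be the longer one, with a substituent on each of its carbons. The forecaster inferred an early transition state from a reactive dipole and a strongly exothermic reaction.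

In the calculation, the path runs in one stage. Energies are given in free energy (low modes after Grimme, 1 atm) at ωB97M-V/def2-TZVP//B3LYP-D3(BJ)/def2-SVP in the gas phase and a barrier is counted from the complex of the two partners, unless something else is named. How high is the climb to the saddle point? The barrier in free energy (low modes after Grimme, 1 atm) above the complex of the two partners in the gas phase, always with the saddle point and the minima on both sides as optimised at B3LYP-D3(BJ)/def2-SVP, comes to 6.2 kcal/mol at B3LYP-D3(BJ)/def2-SVP, 5.5 kcal/mol at B3LYP-D3(BJ)/6-31G(d), 4.5 kcal/mol at PBE0-D3(BJ)/def2-SVP, 8.8 kcal/mol at ωB97X-D/def2-TZVP and 7.8 kcal/mol at ωB97M-V/def2-TZVP. The blind forecast of 16.0 kcal/mol for the barrier in free energy (low modes after Grimme, 1 atm) above the complex of the two partners at ωB97M-V/def2-TZVP//B3LYP-D3(BJ)/def2-SVP in the gas phase proved 8.2 kcal/mol too high. For the whole step the calculation has a -48.8 kcal/mol reaction energy at ωB97M-V/def2-TZVP//B3LYP-D3(BJ)/def2-SVP in the gas phase, in free energy (low modes after Grimme, 1 atm), between the minima at the two ends of the path.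

The distance at the substituted end comes next, and the optimised structure has C6-C8 measuring 2.60 Å at the transition state. The forecast of 2.38 Å for C6-C8 proved 0.22 Å too short. Between the methylene ends, the saddle point shows C9-C7 measuring 2.27 Å. The forecast of 2.18 Å for C9-C7 proved 0.09 Å too short, which counts as a hit. The ring closes with C6-C8 measuring 1.59 Å at the product end of the path and C9-C7 measuring 1.54 Å.

What do the frontier orbitals look like? Partner A has the HOMO of partner A at -4.2 eV at B3LYP-D3(BJ)/def2-SVP and the LUMO of partner A at -0.9 eV at B3LYP-D3(BJ)/def2-SVP. Partner B has the HOMO of partner B at -7.7 eV at B3LYP-D3(BJ)/def2-SVP and the LUMO of partner B at -0.2 eV at B3LYP-D3(BJ)/def2-SVP. The gap from the HOMO of partner A to the LUMO of partner B at B3LYP-D3(BJ)/def2-SVP, 3.9 eV, is smaller than the gap from the HOMO of partner B to the LUMO of partner A at B3LYP-D3(BJ)/def2-SVP, 6.8 eV. How much energy does the deformation of the partners take? The electronic distortion energy of partner A at B3LYP-D3(BJ)/def2-SVP in the gas phase, 6.7 kcal/mol, and that of partner B, 6.5 kcal/mol, are about the same. Set against it is an electronic interaction energy of -20.5 kcal/mol between the two distorted partners at the transition state at B3LYP-D3(BJ)/def2-SVP in the gas phase.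

Electron flow and bonding can now be followed along the path. Charges are IAO charges and bond orders are Wiberg bond orders in the IAO basis, at B3LYP-D3(BJ)/def2-SVP. Partner A has given up 0.14 e of charge at the transition state, and partner B has taken up 0.14 e of charge at the transition state. The methylene end of partner A goes from a charge of -0.32 e on C9 at the reactant end of the path to a charge of -0.24 e on C9 at the transition state. On the alkene side, the path runs from a charge of -0.13 e on C8 at the reactant end of the path to a charge of -0.18 e on C8 at the transition state.

Among the new bonds, the saddle point has C6-C8 with a bond order of 0.21 and C9-C7 with a bond order of 0.34. In the old framework the same point has C6-N1 with a bond order of 1.27, C8-C7 with a bond order of 1.62 and N1-C9 with a bond order of 1.31. How far have the new bonds come? C6-C8 has made 21% of its change in bond order, and C9-C7 has made 32% of its change in bond order. The two forming bonds have made 26% of their change in bond order on average. The blind forecast that the transition state would be early holds: this is an early transition state.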